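The forecaster thought first of the double bond in `N#Cc1ccc([N:5]=[N+:2]=[N-:8])cc1.C/[CH:1]=[CH:4]\CC#N>>C[C@@H:1]1[N:8]=[N:2][N:5](c2ccc(C#N)cc2)[C@@H:4]1CC#N`. It reasoned that neither the methyl group on C1 nor the cyanomethyl group on C4 would conjugate with that bond, and it expected a plain, sluggish alkene.

The step drawn here, read from left to right, is a 1,3-dipolar cycloaddition of an azide to an alkene.

Partner A is `N#Cc1ccc([N:5]=[N+:2]=[N-:8])cc1`, which bears N2, N5 and N8, and partner B is `C/[CH:1]=[CH:4]\CC#N`, which bears C1 and C4. On the drawing, N5 carries an aryl ring with a cyano group opposite the azide. The methyl group and the cyanomethyl group stand cis on the double bond. Two bonds form, N5-C4 and N8-C1. The product holds a five-membered ring.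

How high should the climb be? The forecaster reasoned that an alkene of this plain kind would react slowly with the azide. It expected the cis pair of substituents to sit on one face of the forming ring and to add cost at the transition state. The forecaster concluded that these two points would push the barrier up.

Where should the two new bonds stand at the transition state? The forecaster argued that the cyano group would make the terminal N8 the electrophilic end. It expected C4 to be the poorer donor of the two carbons, and it expected the aryl-bearing N5 to close on C4 with more reluctance. The forecaster concluded that N8-C1 should be the shorter bond, and that both distances should stay long.

What should the transition state look like? The forecaster concluded that the barrier it expected and a small release of energy would place the transition state in the centre of the path.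

Now the calculation, and what the saddle point costs. Here unless the sentence names something else, read every energy as electronic energy at ωB97M-V/def2-TZVP on geometries from B3LYP-D3(BJ)/def2-SVP in the gas phase and every barrier as measured from the separated molecules. The cost splits into bending each partner and the interaction between them, and the 23.3 kcal/mol of electronic energy to distort partner A, the 9.1 kcal/mol of electronic energy to distort partner B and the electronic interaction energy of -20.3 kcal/mol between them add up to the barrier of 12.1 kcal/mol in electronic energy above the separated molecules at B3LYP-D3(BJ)/def2-SVP in the gas phase. Counted as stated above, the climb comes to a barrier of 18.9 kcal/mol in electronic energy above the separated molecules at ωB97M-V/def2-TZVP//B3LYP-D3(BJ)/def2-SVP in the gas phase. The blind forecast of 25.5 kcal/mol for the barrier in electronic energy above the separated molecules at ωB97M-V/def2-TZVP//B3LYP-D3(BJ)/def2-SVP in the gas phase came out 6.6 kcal/mol too high. The step ends with a reaction energy of -32.2 kcal/mol in electronic energy between the separate, relaxed molecules of the two sides at ωB97M-V/def2-TZVP//B3LYP-D3(BJ)/def2-SVP in the gas phase. At this level, the release of energy is larger than the small one the forecaster expected. How many stages lie between the two ends? The path has a single stage.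

Which pair of frontier orbitals stands closer? Partner A offers the HOMO of partner A at -6.9 eV at B3LYP-D3(BJ)/def2-SVP and the LUMO of partner A at -2.1 eV at B3LYP-D3(BJ)/def2-SVP. Partner B offers the HOMO of partner B at -7.4 eV at B3LYP-D3(BJ)/def2-SVP and the LUMO of partner B at -0.2 eV at B3LYP-D3(BJ)/def2-SVP. The gap from the HOMO of partner B to the LUMO of partner A at B3LYP-D3(BJ)/def2-SVP, 5.3 eV, is smaller than the gap from the HOMO of partner A to the LUMO of partner B at B3LYP-D3(BJ)/def2-SVP, 6.7 eV.

Next come the lengths at the saddle point. The optimised structure has N8-C1 at 2.07 Å at the transition state. The forecast of 2.15 Å for N8-C1 came out 0.08 Å too long, which counts as a hit. The other new bond appears as N5-C4 at 2.19 Å. The forecast of 2.35 Å for N5-C4 came out 0.16 Å too long. The same pair ends with N8-C1 at 1.48 Å at the product end of the path and N5-C4 at 1.46 Å.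

What do the electrons do at the saddle point? For this question, charges are IAO charges and bond orders are Wiberg bond orders in the IAO basis, at B3LYP-D3(BJ)/def2-SVP. Inside the two partners, the structure holds N5-N2 with a bond order of 1.37 at the transition state, N2-N8 with a bond order of 2.08 and C4-C1 with a bond order of 1.50. Between them, charge has moved: partner B has given up 0.10 e of charge at the transition state, and partner A has taken up 0.10 e of charge at the transition state. On its own atom, the path opens with -0.26 e on N5 at the reactant end of the path and arrives at -0.19 e on N5 at the transition state.

How far along are the new bonds? The saddle point has N8-C1 with a bond order of 0.39 and N5-C4 with a bond order of 0.31. N8-C1 has made 40% of its change in bond order, and N5-C4 has made 32% of its change in bond order. On average the two forming bonds stand at 36% of their change in bond order. The pair comes with a synchronicity of 0.88 at the transition state. The blind forecast that the transition state would be central does not hold: the transition state is early.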